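Notes on this one. Start from the drawing, `C[Si](C)(C)O[C@@H:7]1[CH:9]=[CH:6][C:2]1=O>>C[Si](C)(C)O/[CH:7]=[CH:9]\[CH:6]=[C:2]=O`: C7 carries a trimethylsilyloxy group and one hydrogen, and its ring neighbour C2 carries the carbonyl oxygen. The step drawn here, read from left to right, is an electrocyclic ring opening of a cyclobutenone to a vinylketene. On the left sits a cyclobutenone with a silyl ether substituent: a four-membered carbon ring holding a ketone and one carbon-carbon double bond. C9 and C6 are the two alkene carbons, each with one hydrogen. C7 is a stereocentre as drawn, and on the right that stereocentre is gone. The right side is an open chain of four carbons, a vinylketene capped at one end by the silyl ether oxygen on C7 and at the other by the ketene oxygen on C2. Between the two sides, C2-C7 breaks, and no new connection between atoms appears: each new bond on the product side is a second bond between neighbours already joined. C7-C9 rises to a double bond, drawn cis, with the silyl ether oxygen and C6 on the same side. C6-C9 drops to a single bond. C2-C6 rises to a double bond, which leaves C2 with two double bonds, one to C6 and one to oxygen. The comparison is of electronic energies in the gas phase; the two levels differ in how the energy is computed, not in the structures: the geometries are those of B3LYP-D3(BJ)/def2-SVP; reaction energies are differences between the reactant and the product, each at its lowest located minimum. For this step the calculation gives a reaction energy of -9.7 kcal/mol at M06-2X/def2-TZVP and of -7.2 kcal/mol at ωB97M-V/def2-TZVP: a shift of +2.5 kcal/mol. In this class, with 919 steps counted, the shift has its median at +2.5 kcal/mol; +2.0 kcal/mol to +3.1 kcal/mol holds eight of ten; this step, one of those counted, lies inside that span. On a further step of the class, the class's rule gives that step's reaction energy at ωB97M-V/def2-TZVP as the one at M06-2X/def2-TZVP plus 2.5 kcal/mol, allowing 0.6 kcal/mol, that span's farthest reach from its median; that margin is on the change of level alone. Worked on this step, -9.7 kcal/mol plus 2.5 kcal/mol makes -7.2 kcal/mol: the value at ωB97M-V/def2-TZVP, to the tenth.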